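`F[C:1]F.CCC(=O)[C:7](C)=[CH2:9]`

Both reactions add the same carbene, `F[C:1]F`, to a carbon-carbon double bond whose two ends are alike in both partners: C9 is a methylene end, and C7 carries a methyl group. In each, C1 with its two fluorines ends up joined to both alkene carbons. The two new bonds are C1-C9 and C1-C7, and C9-C7 drops to a single bond. The product of each reaction contains a three-membered ring. Drawn with labels, the propanoyl member is `F[C:1]F.CCC(=O)[C:7](C)=[CH2:9]>>CCC(=O)[C@:7]1(C)[C:1](F)(F)[CH2:9]1` and the propyl member is `F[C:1]F.CCC[C:7](C)=[CH2:9]>>CCC[C@@:7]1(C)[C:1](F)(F)[CH2:9]1`.

One group differs, the second substituent on C7. In the propanoyl member, C7 is bonded to a carbonyl carbon that bears an ethyl chain; in the propyl member, it is bonded to a saturated chain of three carbons. The varied group thus sits directly on an atom that gains a bond in the reaction, whereas C9 keeps its two hydrogens in both members. What does this exchange do to the barrier? How do the two new bonds respond? Where does charge sit at the saddle point?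

For the energies, energies are given in electronic energy at ωB97M-V/def2-TZVP//B3LYP-D3(BJ)/def2-SVP in the gas phase and a barrier is counted from the separated molecules, unless something else is named. In the calculation, from the propanoyl member to the propyl member the barrier in electronic energy above the separated molecules at ωB97M-V/def2-TZVP//B3LYP-D3(BJ)/def2-SVP in the gas phase goes down by 1.6 kcal/mol, from 7.6 kcal/mol to 6.0 kcal/mol. At the level of the geometries, the barrier in electronic energy above the separated molecules at B3LYP-D3(BJ)/def2-SVP in the gas phase for the propanoyl member, -1.1 kcal/mol, and that for the propyl member, -1.9 kcal/mol, are about the same.

The next thing to examine is the transition state of each member. Throughout, by bond order is meant the Wiberg bond order in the IAO basis, by charge the IAO charge, at B3LYP-D3(BJ)/def2-SVP. How far along the path does each saddle point lie? Here, the transition state is early in both members. The varied group stands on C7, and the questions about the bonds begin with C1-C7 and then turn to C1-C9. For these two new bonds, the two members are about the same in the share of its change in bond order that C1-C9 has made and the share of its change in bond order that C1-C7 has made, all at the transition state. Where does each step end? Computed for the relaxed products, the reaction energy in electronic energy between the separate, relaxed molecules of the two sides at ωB97M-V/def2-TZVP//B3LYP-D3(BJ)/def2-SVP in the gas phase for the propyl member, -50.6 kcal/mol, is lower than that for the propanoyl member, -49.0 kcal/mol.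

The charges can be taken atom by atom, beginning at the carbon that bears the varied group. On that atom, the charge on C7 at the transition state of the propyl member, 0.08 e, is more positive than that at the transition state of the propanoyl member, 0.00 e. At the methylene end, the charge on C9 at the transition state of the propanoyl member, -0.23 e, is more positive than that at the transition state of the propyl member, -0.26 e. At the carbene carbon, the charge on C1 at the transition state of the propyl member, 0.29 e, is more negative than that at the transition state of the propanoyl member, 0.34 e. Does the charge on C1 go along with the barrier in this pair?

In this pair the lower barrier in electronic energy above the separated molecules at ωB97M-V/def2-TZVP//B3LYP-D3(BJ)/def2-SVP in the gas phase goes with the less positive charge on C1 at the transition state.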